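`[BH3-:8][NH3+:6].C[C:2](C)=[N:3]c1c(F)c(F)c(F)c(F)c1F`

Which of the bonds H6-N6, B8-H8, H6-N3 and H8-C2 are made, and which are broken, in `[BH3-:8][NH3+:6].C[C:2](C)=[N:3]c1c(F)c(F)c(F)c(F)c1F>>[BH2:8][NH2:6].C[CH:2](C)[NH:3]c1c(F)c(F)c(F)c(F)c1F`?

As drawn, from left to right, this step is a transfer of two hydrogens from an amine borane to an imine.

What stands on the left of the arrow? The amine borane `[BH3-:8][NH3+:6]` joins B8 to N6, with three hydrogens on each of these atoms; H8 is one of those on B8, and H6 is one of those on N6. As drawn, B8 carries a formal negative charge and N6 a formal positive one. Its partner is the imine `C[C:2](C)=[N:3]c1c(F)c(F)c(F)c(F)c1F`, in which C2-N3 is drawn as a double bond.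

What sits at the two atoms of the imine that react? C2 bears two methyl groups. N3 bears a benzene ring with a fluorine atom on each of its five remaining ring carbons.

Which bonds are gone on the right? H6-N6 breaks, and B8-H8 breaks.

Which bonds are new? H6-N3 forms, and H8-C2 forms. Each of these two hydrogens ends on an atom of the former imine, and C2-N3 drops to a single bond.

What stands on the right of the arrow? One product is `[BH2:8][NH2:6]`, with two hydrogens each on B8 and N6 and no formal charge on either atom. The other is the amine `C[CH:2](C)[NH:3]c1c(F)c(F)c(F)c(F)c1F`, which has the former H8 on C2 and the former H6 on N3.

A reaction energy here is the product side's energy less the reactant side's, taken between the separate, relaxed molecules of the two sides; in this class two molecules become two others; energies, geometries and harmonic frequencies alike come from B3LYP-D3(BJ)/def2-SVP, gas phase.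

The electronic reaction energy of this step, -28.9 kcal/mol, becomes -27.2 kcal/mol with zero-point energy: the correction amounts to +1.7 kcal/mol.

The correction is a change in zero-point energy, the energy that every vibration keeps even at absolute zero: the product side's less the reactant side's.

Over all 2,071 computed steps in which two molecules become two others, whatever their class, none larger than 23 non-hydrogen atoms, +1.2 kcal/mol is the median correction, and from -0.2 kcal/mol to +1.8 kcal/mol lie four in five; for a step whose class is not counted, that gives: electronic reaction energy plus 1.2 kcal/mol, margin 1.4 kcal/mol. A step run backwards has the opposite correction, though, so that estimate holds only for steps like those counted.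

Counting this class alone, 127 steps give a median correction of +1.7 kcal/mol, four in five between +1.3 kcal/mol and +2.1 kcal/mol; the step told here stands inside that range.

The class's rule gives a further step's reaction energy with zero-point energy as its electronic reaction energy plus 1.7 kcal/mol, give or take 0.4 kcal/mol, that range's farthest reach from its median; such a margin covers the correction alone and says nothing of how accurate either reaction energy is.

Worked on this step, the rule by the count of molecules gives -27.7 kcal/mol; computed: -27.2 kcal/mol; 0.5 kcal/mol apart, inside the count's margin of 1.4 kcal/mol.

With the class's median, -28.9 kcal/mol plus 1.7 kcal/mol, the estimate for this step, -27.2 kcal/mol, meets the computed value to the tenth; the nearer estimate is the class's.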